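Bonds to keep straight in `[CH2:4]=[O+:6][O-:2].c1ccc(C[CH:7]=[CH2:3])cc1>>c1ccc(C[C@H:7]2[CH2:4][O:6][O:2][CH2:3]2)cc1`: C4-C7 forms, O2-C3 forms, C4-O6 drops to a single bond and C7-C3 drops to a single bond. That makes two bonds that form and none that breaks outright; the other two changes are double bonds going down to single ones.

Now the molecules, left to right. `[CH2:4]=[O+:6][O-:2]` is the carbonyl oxide, a chain of three heavy atoms: a methylene carbon, a central oxygen and a terminal oxygen. In the labels that chain reads C4, O6, O2. O6 carries the formal plus charge and O2 the formal minus charge. C4 has two hydrogens and nothing else besides its bond to O6, with no substituent on the carbonyl oxide at all. `[CH2:3]=[CH:7]Cc1ccccc1` is the alkene partner, allylbenzene. C3 is its terminal methylene end, with two hydrogens. C7 is the inner alkene carbon, with one hydrogen and a benzyl group. That benzyl group is the only substituent on the double bond: a methylene carbon attached to C7, and a phenyl ring attached to that methylene carbon. The phenyl ring therefore stands one carbon away from the alkene and is attached to it through that methylene link.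

The step drawn here, read from left to right, is a 1,3-dipolar cycloaddition of a carbonyl oxide to an alkene.

Tracing the atoms through: the carbon end of the carbonyl oxide, C4, attaches to C7, the alkene carbon with the benzyl group. The terminal oxygen, O2, attaches to C3, the methylene end of the alkene. The two oxygens stay bonded to each other throughout. `c1ccc(C[CH:7]2[CH2:4][O:6][O:2][CH2:3]2)cc1` is a saturated five-membered ring of three carbons and two adjacent oxygens, with a benzyl group as its one substituent. Going round that ring by labels gives C7, C4, O6, O2, C3 and back to C7. C4 is now bonded to O6 and C3 to O2, and both are ring methylene carbons. C7 stands between them, the one ring carbon bonded to neither oxygen, and it keeps its hydrogen and the benzyl group. The formal charges of the left side are gone in the drawn product. The transition state of this step has the endo shape.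

How far a bond has come means the share that it has made of its change in Wiberg bond order between the path's two ends; energies are electronic, at B3LYP-D3(BJ)/def2-SVP, in the gas phase, counted from the complex of the two partners. 2.4 kcal/mol up to the saddle point, -59.1 kcal/mol from end to end of the path. At the saddle point C4-C7 measures 2.41 Å (bond order 0.23) and O2-C3 measures 2.37 Å (bond order 0.21). There the two forming bonds have come 20% of their way on the mean; in its class, 66 steps computed alike, the median is 21% and eight of ten lie between 17% and 27%: this step lies inside that span. Of these steps the half with a reaction energy of -52.5 kcal/mol or under has its saddle points at a median of 20%, the other half at 25%: in this class the bonds have come less far at the saddle points of the more downhill steps; this step is of the more downhill half. The 154 classes computed alike, cut in three by their median reaction energies: in the most downhill third (-108.0 kcal/mol to -35.0 kcal/mol) the classes' saddle points lie at a median of 26%, in the middle third at 39%, in the third at the uphill end (-10.0 kcal/mol to +38.3 kcal/mol) at 51%; this step's class, at -52.5 kcal/mol, is of the first third; for related steps textbooks know this direction, the more downhill the earlier the saddle point, as the Hammond postulate. On a next step of this step's class allow for 6 points to either side of the class's median: eight of ten or more of its steps lie within that; less far the more downhill that next step is.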